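Look first at what is drawn. Both reactions use the azide `N#Cc1ccc([N:9]=[N+:2]=[N-:4])cc1`, with a cyano group para on its ring. Its aryl-bearing nitrogen is N9 and its terminal nitrogen is N4. The alkene partner is either `[CH2:5]=[CH:1]CC#N` or `[CH2:5]=[CH:1]OC`. In each alkene C5 is the bare methylene end, and C1 is the carbon that carries the group we vary: cyanomethyl in one, methoxy in the other. The reactions as drawn are `N#Cc1ccc([N:9]=[N+:2]=[N-:4])cc1.N#CC[CH:1]=[CH2:5]>>N#CC[C@H:1]1[N:4]=[N:2][N:9](c2ccc(C#N)cc2)[CH2:5]1` and `N#Cc1ccc([N:9]=[N+:2]=[N-:4])cc1.CO[CH:1]=[CH2:5]>>CO[C@@H:1]1[N:4]=[N:2][N:9](c2ccc(C#N)cc2)[CH2:5]1`. N9-C5 forms and N4-C1 forms, and the varied group sits directly on C1, an atom that gains a bond. In the cyanomethyl group a saturated carbon stands between the cyano group and C1; in the methoxy group the oxygen is bonded straight to C1.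

The forecaster reasoned that the para cyano group would make the azide a good electron acceptor, so that the alkene would matter mostly through how well it donates. The forecaster expected the saturated carbon to keep the cyano group out of conjugation, and it reasoned that the cyanomethyl partner would behave like a plain terminal alkene. For the methoxy partner the forecaster pictured the oxygen lone pair feeding the double bond, and it expected a much smaller donor-acceptor gap against the azide. The forecaster thought that C5 would be the most nucleophilic carbon and that its meeting with N9 would be a mismatch with some cost. Even so, the forecaster concluded that the methoxy member would keep the lower barrier, and that a definite gap would separate the two in that member's favour.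

What follows is electronic energy at ωB97M-V/def2-TZVP on geometries from B3LYP-D3(BJ)/def2-SVP in the gas phase, with each barrier counted from the separated molecules, wherever nothing else is named. On the pair of barriers, the blind forecast that the methoxy member would have the lower barrier does not hold: the barrier in electronic energy above the separated molecules at ωB97M-V/def2-TZVP//B3LYP-D3(BJ)/def2-SVP in the gas phase for the cyanomethyl member, 18.0 kcal/mol, is lower than that for the methoxy member, 23.3 kcal/mol. The blind forecast of 2.0 kcal/mol for the gap by which the methoxy member would lie below the other, both barriers taken in electronic energy above the separated molecules at ωB97M-V/def2-TZVP//B3LYP-D3(BJ)/def2-SVP in the gas phase, came out 7.3 kcal/mol too large. Put side by side, the barrier in electronic energy above the separated molecules at ωB97M-V/def2-TZVP//B3LYP-D3(BJ)/def2-SVP in the gas phase of the methoxy member lies 5.3 kcal/mol above that of the cyanomethyl member.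

The bond orders are of Wiberg's kind, in the IAO basis, at B3LYP-D3(BJ)/def2-SVP. Now the transition states of the two members. The varied group stands on C1, and the bond to ask about next is N4-C1. The cyanomethyl member has an N4-C1 distance of 2.13 Å at the transition state of the cyanomethyl member, and the methoxy member has an N4-C1 distance of 2.16 Å at the transition state of the methoxy member. Then comes the other new bond, N9-C5, at the methylene end. For the cyanomethyl member, N9-C5 at the transition state of the cyanomethyl member, 2.13 Å, and N4-C1, 2.13 Å, are about the same. Across the pair, the two members are about the same in the N9-C5 distance, the mean share of their change in bond order that the two forming bonds have made and the synchronicity, all at the transition state. The transition state is early in both members.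

At the product end, with the ring closed, the reaction energy in electronic energy between the separate, relaxed molecules of the two sides at ωB97M-V/def2-TZVP//B3LYP-D3(BJ)/def2-SVP in the gas phase for the methoxy member, -30.1 kcal/mol, is higher than that for the cyanomethyl member, -31.7 kcal/mol. A second look at the barriers closes the comparison: the barrier in electronic energy above the separated molecules at B3LYP-D3(BJ)/def2-SVP in the gas phase for the methoxy member, 16.6 kcal/mol, is higher than that for the cyanomethyl member, 11.9 kcal/mol.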